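`O=c1o[cH:4][cH:2][cH:3][cH:8]1.CO/[CH:6]=[CH:7]/[N+](=O)[O-]`

Two bonds have to be made, C8-C7 and C4-C6, and the reaction as drawn is `O=c1o[cH:4][cH:2][cH:3][cH:8]1.CO/[CH:6]=[CH:7]/[N+](=O)[O-]>>CO[C@@H:6]1[C@@H:4]2OC(=O)[C@@H:8]([CH:3]=[CH:2]2)[C@H:7]1[N+](=O)[O-]`. As drawn, from left to right, this step is a Diels-Alder reaction of a 2-pyrone with an alkene. The pyrone `O=c1o[cH:4][cH:2][cH:3][cH:8]1` is a six-membered ring of five carbons and one oxygen, with a carbonyl group next to the ring oxygen. C4 is the ring carbon bonded to the ring oxygen, C8 is the ring carbon bonded to the carbonyl carbon, and C2 and C3 lie between them; each of these four carbons bears one hydrogen. The alkene `CO/[CH:6]=[CH:7]/[N+](=O)[O-]` has the double bond C7-C6, drawn trans: C6 bears a methoxy group, C7 a nitro group, and each bears one hydrogen. C2-C4, C8-C3 and C7-C6 each drop to a single bond, and C3-C2 rises to a double bond. The product `CO[C@@H:6]1[C@@H:4]2OC(=O)[C@@H:8]([CH:3]=[CH:2]2)[C@H:7]1[N+](=O)[O-]` holds a new six-membered carbocycle of C4, C2, C3, C8, C7 and C6, bridged across C4 and C8 by the ring oxygen and the carbonyl carbon. C4 now bears C6 as well as the ring oxygen, and C8 bears C7 as well as the carbonyl carbon. Barriers from the separated molecules, in electronic energy, in the gas phase, on geometries optimised at B3LYP-D3(BJ)/def2-SVP. 30.6 kcal/mol at B3LYP/def2-SVP, 19.2 kcal/mol at B3LYP-D3(BJ)/def2-SVP: this step's barrier moves by -11.4 kcal/mol between the two. In its class, 180 steps computed alike, the same change comes to -12.4 kcal/mol in the median and to between -13.5 kcal/mol and -11.0 kcal/mol in eight of ten: this step lies inside that span. What carries over to a next step computed alike is the barrier at B3LYP/def2-SVP plus the class's median, with an allowance of 1.4 kcal/mol, as an estimate of the barrier at B3LYP-D3(BJ)/def2-SVP: in the class itself that held for eight of ten or more of the steps. This step's own barriers, 30.6 kcal/mol at B3LYP/def2-SVP and 19.2 kcal/mol at B3LYP-D3(BJ)/def2-SVP, differ by 11.4 kcal/mol; once the median is added the distance is 1.0 kcal/mol (the sum: 18.2 kcal/mol): within the allowance. The 180 steps counted do not include this step.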